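`CC[CH:7]=[C:1]=O.CC(C)[CH:5]=[O:6]`

How does the barrier of this ketene and aldehyde ring closure change when the ethyl group on C7 is replaced by a fluorine?

Let us begin with what is drawn. The ketene `CC[CH:7]=[C:1]=O` carries an ethyl group on C7, and the ketene `O=[C:1]=[CH:7]F` carries a fluorine on that same atom. The aldehyde `CC(C)[CH:5]=[O:6]` is the same in both reactions, with an isopropyl group on C5. Two bonds form, C7-C5 and C1-O6. The products `CC[C@H:7]1[C:1](=O)[O:6][C@@H:5]1C(C)C` and `CC(C)[C@@H:5]1[O:6][C:1](=O)[C@H:7]1F` each hold a four-membered ring. So the one group that changes sits directly on C7, an atom that gains a bond.

From the structures alone, a forecaster expected the ethyl group to push electron density toward the cumulene and to leave C1 a poorer acceptor for the oxygen. It reasoned that the ethyl group would also take up room beside the approaching isopropyl group. A fluorine on C7 should withdraw density and sharpen the electrophilicity of C1. The forecaster thought that fluorine would also leave less in the way of the ring closure. The forecaster concluded that the fluoro member would have the lower barrier, and it guessed a gap between the two.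

Here the energies enter: barriers are counted from the separated molecules; unless something else is named they are given in electronic energy, in the gas phase, at ωB97M-V/def2-TZVP//B3LYP-D3(BJ)/def2-SVP. The blind forecast that the fluoro member would have the lower barrier holds: the barrier in electronic energy above the separated molecules at ωB97M-V/def2-TZVP//B3LYP-D3(BJ)/def2-SVP in the gas phase for the fluoro member, 11.3 kcal/mol, is lower than that for the ethyl member, 22.6 kcal/mol. Now the size of the gap. The blind forecast of 4.0 kcal/mol for the gap by which the fluoro member would lie below the other, both barriers taken in electronic energy above the separated molecules at ωB97M-V/def2-TZVP//B3LYP-D3(BJ)/def2-SVP in the gas phase, came out 7.3 kcal/mol too small. In the calculation, the barrier in electronic energy above the separated molecules at ωB97M-V/def2-TZVP//B3LYP-D3(BJ)/def2-SVP in the gas phase of the ethyl member lies 11.3 kcal/mol above that of the fluoro member.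

Now look inside each transition state. For what comes next, the bond orders are of Wiberg's kind, in the IAO basis and the charges are IAO charges, at B3LYP-D3(BJ)/def2-SVP. The changed group sits on C7. The bond to ask about next is the new one at that atom. C7-C5 at the transition state of the fluoro member, 2.46 Å, is longer than that bond at the transition state of the ethyl member, 2.40 Å. The other new bond is C1-O6. C1-O6 at the transition state of the ethyl member, 1.72 Å, is shorter than that bond at the transition state of the fluoro member, 1.78 Å.

What do the two ketene carbons carry? The charge on C7 at the transition state of the fluoro member, -0.05 e, is more positive than that at the transition state of the ethyl member, -0.31 e, and the charge on C1 at the transition state of the ethyl member, 0.44 e, is more positive than that at the transition state of the fluoro member, 0.41 e. Turn then to the two reacting atoms of the aldehyde. The two members are about the same in the charge on C5 and the charge on O6, all at the transition state.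

How far along the path do the two structures sit? The transition state is early in both members. Where does each step end? By the calculation, the reaction energy in electronic energy between the separate, relaxed molecules of the two sides at ωB97M-V/def2-TZVP//B3LYP-D3(BJ)/def2-SVP in the gas phase for the fluoro member, -45.8 kcal/mol, is lower than that for the ethyl member, -35.7 kcal/mol.

Does the barrier go along with the C1-O6 distance at the transition state?

In this pair the lower barrier in electronic energy above the separated molecules at ωB97M-V/def2-TZVP//B3LYP-D3(BJ)/def2-SVP in the gas phase goes with the longer C1-O6 distance at the transition state.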